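Which number is the barrier of this step, when one saddle point can be quoted in several ways?

Let us go through it slowly, and start with the bonds of the step `FC(F)(F)[C:4]#[N+:9][O-:3].COC[C:8]#[N:2]>>COC[c:8]1[o:3][n:9][c:4](C(F)(F)F)[n:2]1`. Two bonds have to form, C4-N2 and O3-C8. Nothing drawn on the left has to break outright: C4-N9 and N2-C8 are triple bonds in the two reactants and ring bonds in the product, and their atoms stay joined. The trifluoromethyl group stands on C4 and the methoxymethyl group on C8. In the product, O3, N9, C4, N2 and C8 make up a ring of five atoms. The step drawn here, read from left to right, is a 1,3-dipolar cycloaddition of a nitrile oxide to a nitrile.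

Three questions are open now. How high is the climb from the separated molecules to the saddle point? What becomes of that figure when the kind of energy, the level of theory or the medium is varied? And where does the step end?

Every number needs a convention, and ours comes now. Energies are given in electronic energy at ωB97M-V/def2-TZVP//B3LYP-D3(BJ)/def2-SVP in the gas phase, unless something else is named, and a barrier is counted from the separated molecules. On that footing, the saddle point carries a barrier in electronic energy above the separated molecules at ωB97M-V/def2-TZVP//B3LYP-D3(BJ)/def2-SVP in the gas phase that comes to 12.0 kcal/mol.

That is the bare electronic energy, the starting point for everything that comes next. Let us move from one kind of energy to the next. At the first stop the step shows a barrier in electronic energy with zero-point energy above the separated molecules at ωB97M-V/def2-TZVP//B3LYP-D3(BJ)/def2-SVP in the gas phase that comes to 12.5 kcal/mol. Enthalpy is the second stop. The enthalpy of activation is the difference in enthalpy between the saddle point and the separated molecules. For this step the calculation has a barrier in enthalpy above the separated molecules at ωB97M-V/def2-TZVP//B3LYP-D3(BJ)/def2-SVP in the gas phase that comes to 12.2 kcal/mol. The third stop shows a barrier in free energy (harmonic, 1 atm) above the separated molecules at ωB97M-V/def2-TZVP//B3LYP-D3(BJ)/def2-SVP in the gas phase that comes to 25.0 kcal/mol. Low modes can be handled another way, and the step then shows a barrier in free energy (low modes after Grimme, 1 atm) above the separated molecules at ωB97M-V/def2-TZVP//B3LYP-D3(BJ)/def2-SVP in the gas phase that comes to 25.7 kcal/mol. Now the standard state is switched, and the climb comes out as a barrier in free energy (harmonic, 1 M) above the separated molecules at ωB97M-V/def2-TZVP//B3LYP-D3(BJ)/def2-SVP in the gas phase that comes to 23.1 kcal/mol. That switch with the other handling of low modes yields a barrier in free energy (low modes after Grimme, 1 M) above the separated molecules at ωB97M-V/def2-TZVP//B3LYP-D3(BJ)/def2-SVP in the gas phase that comes to 23.8 kcal/mol.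

Now hold the geometries and vary the level of theory. On the geometries optimised at B3LYP-D3(BJ)/def2-SVP, the saddle point's and those of the minima on both sides, the barrier in electronic energy above the separated molecules in the gas phase comes to 8.9 kcal/mol at B3LYP-D3(BJ)/def2-SVP, 7.4 kcal/mol at B3LYP-D3(BJ)/6-31G(d), 11.6 kcal/mol at M06-2X/6-31G(d), 12.1 kcal/mol at ωB97X-D/def2-SVP and 12.0 kcal/mol at ωB97M-V/def2-TZVP. Each of these can be read against the level that produced the geometries. With the functional kept and the basis set exchanged, set against B3LYP-D3(BJ)/def2-SVP, B3LYP-D3(BJ)/6-31G(d)//B3LYP-D3(BJ)/def2-SVP lowers the barrier, counted from the separated molecules, by 1.5 kcal/mol, both in electronic energy in the gas phase. In the second comparison, set against B3LYP-D3(BJ)/def2-SVP, M06-2X/6-31G(d)//B3LYP-D3(BJ)/def2-SVP raises the barrier, counted from the separated molecules, by 2.7 kcal/mol, both in electronic energy in the gas phase. In the third, set against B3LYP-D3(BJ)/def2-SVP, ωB97X-D/def2-SVP//B3LYP-D3(BJ)/def2-SVP raises the barrier, counted from the separated molecules, by 3.2 kcal/mol, both in electronic energy in the gas phase.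

Solvent comes last, as a continuum around the molecules, with two models for each of two solvents. Going from the gas phase to a conductor-like polarizable continuum model of acetonitrile at B3LYP-D3(BJ)/def2-SVP, in electronic energy, raises the barrier, counted from the separated molecules, by 3.5 kcal/mol, and going from the gas phase to the SMD (solvation model based on density) continuum model of acetonitrile at B3LYP-D3(BJ)/def2-SVP, in electronic energy, raises the barrier, counted from the separated molecules, by 2.9 kcal/mol. For the other solvent, going from the gas phase to a conductor-like polarizable continuum model of toluene at B3LYP-D3(BJ)/def2-SVP, in electronic energy, raises the barrier, counted from the separated molecules, by 1.9 kcal/mol, and going from the gas phase to the SMD (solvation model based on density) continuum model of toluene at B3LYP-D3(BJ)/def2-SVP, in electronic energy, raises the barrier, counted from the separated molecules, by 1.5 kcal/mol.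

That leaves the end of the path, the new ring. The step ends with a reaction energy in electronic energy between the minima at the two ends of the path at B3LYP-D3(BJ)/def2-SVP in the gas phase that comes to -51.5 kcal/mol. The path ends with a reaction energy in electronic energy between the minima at the two ends of the path at ωB97M-V/def2-TZVP//B3LYP-D3(BJ)/def2-SVP in the gas phase that comes to -57.8 kcal/mol.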